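Which groups sit on the reacting atoms? In the azide `C[Si](C)(C)[N:2]=[N+:6]=[N-:5]` a trimethylsilyl group sits on N2, the nitrogen at one end of the chain N2, N6, N5. N5, at the other end, carries no group, and the formal charges stand as plus on N6 and minus on N5. In the alkene `NC(=O)[CH:4]=[CH2:1]` a primary amide group sits on C4, bonded through its carbonyl carbon, and C4 keeps one hydrogen. C1 is a methylene end, with two hydrogens and no other group.

What is drawn to become of these two molecules? The whole step reads `C[Si](C)(C)[N:2]=[N+:6]=[N-:5].NC(=O)[CH:4]=[CH2:1]>>C[Si](C)(C)[N:2]1[N:6]=[N:5][C@@H:4](C(N)=O)[CH2:1]1`. The step drawn here, read from left to right, is a 1,3-dipolar cycloaddition of an azide to an alkene.

Which new bonds does the product hold? Two bonds form. N2-C1 closes between the nitrogen that bears silicon and the methylene end of the alkene. N5-C4 closes between the bare end of the azide and the carbon that bears the amide group. No atom leaves: the product holds every atom of the two reactants.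

What becomes of the bonds already there? N2-N6 drops to a single bond, and C1-C4 drops to a single bond. The link between N6 and N5 is drawn as a double bond on each side of the arrow. The product as drawn carries no formal charge.

Where do the groups stand in the product? N2, N6, N5, C4 and C1 are closed into a five-membered ring. The trimethylsilyl group stays on N2 and the amide group stays on C4, so the two groups stand on ring atoms that are linked through C1. C4 now bears four different partners, the hydrogen, the amide group, N5 and C1, and it is drawn with a defined configuration.

What shape do the reacting atoms take on the way there? At the saddle point they form a ring of five atoms, and the amide's carbonyl group lies s-cis to the reacting C1-C4 double bond.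

How far a bond has come means the share that it has made of its change in Wiberg bond order between the path's two ends; energies are electronic, at B3LYP-D3(BJ)/def2-SVP, in the gas phase, counted from the complex of the two partners. 22.0 kcal/mol is the barrier, -13.2 kcal/mol the reaction energy. At the saddle point N2-C1 measures 2.01 Å (bond order 0.44) and N5-C4 measures 2.19 Å (bond order 0.35).

On the mean the two forming bonds have come 40% of their way at the saddle point; the 434 steps of its class computed alike show a median of 35%, eight of ten between 26% and 39%: this step lies at the upper edge of that span, within a point of its end. Cut in two at their median reaction energy, -21.0 kcal/mol, these steps part so: the more downhill half has its saddle points at a median of 34%, the other half at 37%: in this class the bonds have come less far at the saddle points of the more downhill steps; this step is of the less downhill half. Beside two other classes computed alike, from the most downhill on, each with its median reaction energy and the median of how far the bonds have come at its saddle points: an allylboration of an aldehyde, 67 steps: -36.4 kcal/mol, 38%; this step's class, 434 steps: -21.0 kcal/mol, 35%; an azide-tetrazole ring closure, 382 steps: +0.9 kcal/mol, 36%. Within 9 points of the median of this step's class: there lie eight of ten or more of its steps, and so much a next step of the class has to allow for; less far the more downhill that next step is. At the more reliable ωB97M-V/def2-TZVP the median reaction energy for the azide-tetrazole ring closure would be about -5 kcal/mol in place of +0.9 kcal/mol, so over half of the steps counted for it are downhill, not uphill.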